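`N#CC[N:8]=[N+:3]=[N-:7].COC(=O)C[C:9]#[CH:1]`

What happens to this ring closure when the cyanomethyl group on N8 is replaced by a 4-methylphenyl group?

Let us begin with the drawing. The cyanomethyl member is `N#CC[N:8]=[N+:3]=[N-:7].COC(=O)C[C:9]#[CH:1]>>COC(=O)C[c:9]1[n:8](CC#N)[n:3][n:7][cH:1]1`. The 4-methylphenyl member takes `Cc1ccc([N:8]=[N+:3]=[N-:7])cc1` as its nitrogen partner and keeps the same alkyne, `[CH:1]#[C:9]CC(=O)OC`. In the cyanomethyl member, a methylene stands between N8 and the cyano group. In the 4-methylphenyl member, N8 is bonded directly to a carbon of a benzene ring, and the methyl group sits at the opposite ring position. Either way, the varied group sits on a reacting atom: N8 gains a bond, as N8-C9 forms. N8 and N7 are the two ends of the chain of three nitrogens, with N3 in the middle, and N7-C1 forms at the other end. C9 and C1 are the two carbons of the triple bond. C9 carries the methylene that leads to the ester group, and C1 carries a hydrogen.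

That leaves two open questions. What does the swap do to the barrier? And what do the two new bonds look like at each transition state?

Take the barrier to begin with. For the energies, the level is ωB97M-V/def2-TZVP//B3LYP-D3(BJ)/def2-SVP in the gas phase, the energies are given in electronic energy and a barrier is counted from the separated molecules, unless something else is named. Set side by side, the barrier in electronic energy above the separated molecules at ωB97M-V/def2-TZVP//B3LYP-D3(BJ)/def2-SVP in the gas phase of the 4-methylphenyl member lies 1.1 kcal/mol above that of the cyanomethyl member.

Now the transition states. The group stands on N8, and the bond to look at now is N8-C9. The cyanomethyl member shows an N8-C9 distance of 2.25 Å at the transition state of the cyanomethyl member, and the 4-methylphenyl member shows an N8-C9 distance of 2.28 Å at the transition state of the 4-methylphenyl member. What about the bond at the other end of the chain? Here, N7-C1 at the transition state of the 4-methylphenyl member, 2.08 Å, is shorter than that bond at the transition state of the cyanomethyl member, 2.12 Å.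

Next, set the two bonds against each other within each member. In the first, N7-C1 at the transition state of the cyanomethyl member, 2.12 Å, is shorter than N8-C9, 2.25 Å. In the second, N7-C1 at the transition state of the 4-methylphenyl member, 2.08 Å, is shorter than N8-C9, 2.28 Å.

How far have the bonds come, and how evenly? For that question, by bond order is meant the Wiberg bond order in the IAO basis, at B3LYP-D3(BJ)/def2-SVP. Comparing the members, the two members are about the same in the mean share of their change in bond order that the two forming bonds have made and the synchronicity, all at the transition state. As for the place of the saddle point along the path, the transition state is early in both members.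

The step ends in the ring `COC(=O)Cc1cnnn1CC#N` for the cyanomethyl member and `COC(=O)Cc1cnnn1-c1ccc(C)cc1` for the 4-methylphenyl member. For these two products, the reaction energy in electronic energy between the separate, relaxed molecules of the two sides at ωB97M-V/def2-TZVP//B3LYP-D3(BJ)/def2-SVP in the gas phase for the cyanomethyl member, -78.2 kcal/mol, is lower than that for the 4-methylphenyl member, -73.4 kcal/mol.

Finally, from the calculation that supplied the geometries, the barrier in electronic energy above the separated molecules at B3LYP-D3(BJ)/def2-SVP in the gas phase for the cyanomethyl member, 8.7 kcal/mol, is lower than that for the 4-methylphenyl member, 10.2 kcal/mol. With the geometries unchanged, a better level, ωB97M-V/def2-TZVP, gives barriers of 15.7 kcal/mol for the cyanomethyl member and 16.7 kcal/mol for the 4-methylphenyl member.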